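Which bonds have to be made and broken in `O[CH:7]=[CH2:9].C/[CH:3]=[N:8]/N>>C[CH:3]1[N:8](N)[CH:7](O)[CH2:9]1`, and what barrier does this step carry? A class here gathers steps in which the same bonds change; in this step a carbon-carbon bond forms, a carbon-nitrogen bond forms, a carbon-carbon double bond becomes a single bond and a carbon-nitrogen double bond becomes a single bond; its fellow members are steps that start from two molecules, from a public data set, recomputed here. In the steps of one class the same bonds change and the same ones share an atom; the members have at most 10 non-hydrogen atoms.

C3-C9 and N8-C7 have to be made. Nothing has to be broken outright: C7-C9 drops to a single bond, and C3-N8 drops to a single bond. One molecule, `[CH2:9]=[CH:7]O`, is ethenol, two carbons joined by a double bond. C7 bears a hydroxyl group and one hydrogen, and C9 is a methylene end with two hydrogens. The other molecule, `C/[CH:3]=[N:8]/N`, is the hydrazone of acetaldehyde. C3 bears a methyl group and one hydrogen, and its double bond runs to N8, which bears an amino group with two hydrogens. Both molecules are open chains as drawn, and both are neutral. The product, `C[CH:3]1[CH2:9][CH:7](O)[N:8]1N`, is an azetidine, a saturated ring of four atoms running C3, N8, C7, C9. In this ring C3 carries the methyl group and one hydrogen, N8 the amino group, and C7 the hydroxyl group and one hydrogen, while C9 is the methylene between C3 and C7.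

Gas phase, electronic energies, barriers from the separated molecules; the geometries come from B3LYP-D3(BJ)/def2-SVP. This step's barrier is 58.9 kcal/mol at B3LYP-D3(BJ)/def2-SVP and 58.8 kcal/mol at ωB97M-V/def2-TZVP: it moves by -0.1 kcal/mol. Of its class 85 steps are computed alike: for them that move has a median of +2.7 kcal/mol, and eight of ten lie between +1.2 kcal/mol and +4.6 kcal/mol: this step lies under the lower end of that span. For a next step of this class computed alike: add the class's median to the barrier at B3LYP-D3(BJ)/def2-SVP and allow for 1.9 kcal/mol: in eight of ten or more of these steps the sum lay that near the barrier at ωB97M-V/def2-TZVP. Left as it stands, this step's 58.9 kcal/mol at B3LYP-D3(BJ)/def2-SVP lies 0.1 kcal/mol from its barrier at ωB97M-V/def2-TZVP; with the median added the sum reads 61.6 kcal/mol and misses by 2.8 kcal/mol: outside the allowance; for this one step adding the median widens the miss. This step belongs to the 85 steps counted.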